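Which bonds change in `COC(=O)[C:9]1([N+:1](=[O:7])[O-:4])CC[CH2:5]1>>COC(=O)[C:9]1=[CH:5]CC1.[N:1](=[O:7])[OH:4]`?

H5-O4 has to form, and both H5-C5 and C9-N1 have to break. The step drawn here, read from left to right, is a five-centre loss of nitrous acid from a nitroalkane. The reactant, `COC(=O)[C:9]1([N+:1](=[O:7])[O-:4])CC[CH2:5]1`, is a cyclobutane, and its four-membered ring holds C9 and C5 as neighbours, joined by a single bond. C9 carries two groups, the nitro group through N1 and the methyl ester group through its carbonyl carbon, and it bears no hydrogen. C5 is a ring methylene, bearing H5 and one other hydrogen. N1 has a formal positive charge and is joined to O7 by a double bond and to O4 by a single bond. O4 has a formal negative charge, and this is the oxygen that receives H5. In the cyclobutene `COC(=O)[C:9]1=[CH:5]CC1`, C5-C9 rises to a double bond, with the ester group on C9 and one hydrogen on C5. The other product, `[O:7]=[N:1][OH:4]`, is neutral and has the former H5 on O4.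

Barriers from the reactant at its lowest located minimum, in electronic energy, in the gas phase, on geometries optimised at B3LYP-D3(BJ)/def2-SVP. This step's barrier reads 51.5 kcal/mol at M06-2X/def2-TZVP and 50.4 kcal/mol at ωB97M-V/def2-TZVP, a move by -1.1 kcal/mol. Computed alike, 94 steps of its class show a median move of -1.5 kcal/mol; between -1.8 kcal/mol and -1.0 kcal/mol fall eight of ten moves: this step lies inside that span. The class's median added to the barrier at M06-2X/def2-TZVP estimates the barrier at ωB97M-V/def2-TZVP for a next step computed alike, 0.5 kcal/mol being the allowance: eight of ten or more of the counted steps lay inside. By themselves this step's two barriers differ by 1.1 kcal/mol; the sum with the median is 50.0 kcal/mol, 0.4 kcal/mol the distance left: within the allowance. The 94 steps counted do not include this step.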